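The bonds to be made and broken in `O=[C:6]([CH:3]=[N+:2]=[N-:8])[CH2:1]Cc1ccc(F)cc1>>[N:8]#[N:2].O=[C:6]=[CH:3][CH2:1]Cc1ccc(F)cc1` are these: C1-C3 forms, and C1-C6 and C3-N2 break. Two further bonds change in order while staying bonds: C6-C3 rises to a double bond, and N2-N8, drawn double in the reactant, ends as the triple bond of dinitrogen, `N#N`.

The reactant `[N-:8]=[N+:2]=[CH:3][C:6](=O)[CH2:1]Cc1ccc(F)cc1` is a diazo ketone. C6 is its carbonyl carbon, bonded to the oxygen, to C3 and to C1. C3 is the diazo carbon: it carries one hydrogen and is bonded to N2. N2 bears the formal positive charge, and N8, the terminal nitrogen, bears the formal negative charge. C1 is a methylene carbon, and a second methylene links it to a benzene ring with fluorine para to the chain.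

Counting neighbours atom by atom gives the course of the step. C1 has four neighbours on both sides of the arrow, and one of them is exchanged: C3 takes the place of C6. C3 has three neighbours on both sides, with C1 in the place of N2. C6 goes from three neighbours to two, the oxygen and C3, and becomes the middle carbon of the ketene `O=[C:6]=[CH:3][CH2:1]Cc1ccc(F)cc1`. The chain has thus shifted by one atom, from the carbonyl carbon to the former diazo carbon, and the oxygen stays on C6. N2 and N8 leave as a neutral molecule, so both formal charges are gone from the products. No bond at the ring, at the fluorine or at the second methylene changes. One molecule enters the step and two leave it. How high is the saddle point that connects these two ends?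

No structure was relaxed in a solvent: each number there rests on single points at the gas-phase geometries and is set against the gas phase; energies are electronic, at B3LYP-D3(BJ)/def2-SVP, the barrier counted from the minimum at the reactant end of the path; 0.5 kcal/mol or less counts as about the same. For this step the calculation finds a barrier of 43.3 kcal/mol in the gas phase. With the conductor-like model, acetonitrile lowers the barrier by 0.5 kcal/mol; toluene lowers it by 0.3 kcal/mol: both count as about the same as in the gas phase. With SMD, acetonitrile raises the barrier by 0.3 kcal/mol; toluene raises it by 0.9 kcal/mol: the first counts as about the same as in the gas phase. Between the conductor-like model and SMD the barrier differs most for toluene: by 1.2 kcal/mol, SMD's being the higher. By charge is meant the IAO charge. The labelled atoms are the methylene carbon C1, the diazo carbon C3, the carbonyl carbon C6 and the two nitrogens N2 and N8; at them C1-C3 forms, C1-C6 and C3-N2 break, and C6-C3 and N2-N8 gain bond order. The labelled atoms bear 0.35 e less charge, whatever its sign, at the transition state than at the reactant end of the path. Take 100 steps computed alike whose labelled atoms bear over 0.10 e less charge, signs aside, at the transition state: acetonitrile in the conductor-like model lowers the barrier in 31 of them, leaves it about the same in 35 and raises it in 34; this step is among the 35 with about the same barrier; in SMD acetonitrile leaves this step's barrier about the same. With the geometries unchanged, a better level, ωB97M-V/def2-TZVP, gives this step a gas-phase barrier of 32.9 kcal/mol.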